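The bonds to be made and broken are named by the atom labels of the reaction as drawn: `CC(=O)/[CH:9]=[N+:4](/C)[O-:1].NC(=O)[CH:5]=[CH2:2]>>CC(=O)[C@@H:9]1[N:4](C)[O:1][C@H:5](C(N)=O)[CH2:2]1`. The step drawn here, read from left to right, is a 1,3-dipolar cycloaddition of a nitrone to an alkene. Two bonds form: C9-C2 joins the carbon end of the nitrone to the methylene end of the alkene, and O1-C5 joins the nitrone oxygen to the alkene carbon that bears the carbamoyl group. C9-N4, the double bond of the nitrone, drops to a single bond, and C2-C5, the double bond of the alkene, drops to a single bond. In the nitrone, C9 bears a hydrogen and an acetyl group, N4 bears a methyl group and a formal positive charge, and O1 bears a formal negative charge. The product carries neither formal charge and is a five-membered ring of C9, N4, O1, C5 and C2, in which C9 and C5 are stereocentres with a defined configuration as drawn. The transition state is the exo one, with the carbamoyl group as reference group, and at this saddle point the reacting atoms form a ring of five atoms. No structure was relaxed in a solvent model: each such model acts on the gas-phase geometries as they are; the barriers told here are electronic energies, all at B3LYP-D3(BJ)/def2-SVP; barriers are heights above the separated molecules. The barrier of this step is 3.6 kcal/mol in the gas phase, 5.7 kcal/mol in a conductor-like polarizable continuum model of toluene: a change of +2.1 kcal/mol. Across the 489 steps counted in this class, the median of the shifts is +1.6 kcal/mol, and +0.9 kcal/mol to +2.4 kcal/mol is the span of eight in ten; this step, itself counted, lies within that span. If a further step of this class is in question, the estimate of the barrier in the conductor-like model of toluene is the value in the gas phase plus 1.6 kcal/mol; that estimate has a margin of 0.8 kcal/mol, the span's greatest distance from the median; such a margin leaves the continuum model's own error aside. Worked through for this step, 3.6 kcal/mol plus 1.6 kcal/mol equals 5.2 kcal/mol, beside 5.7 kcal/mol computed in the conductor-like model of toluene; the two lie 0.5 kcal/mol apart, inside the margin; with nothing added the gap would be 2.1 kcal/mol.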